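`COC(=O)c1ccc([C:5]#[N+:6][CH-:9][C:4](OC)=[O:8])cc1`

Next to the reacting atoms the drawing shows a benzene ring on C5 and a methoxy group on C4: `COC(=O)c1ccc([C:5]#[N+:6][CH-:9][C:4](OC)=[O:8])cc1>>COC(=O)c1ccc(-[c:5]2[o:8][c:4](OC)[cH:9][n:6]2)cc1`. The step drawn here, read from left to right, is a ring closure of a C-acyl nitrile ylide to an oxazole. The reactant, `CO[C:4](=[O:8])[CH-:9][N+:6]#[C:5]c1ccc(C(=O)OC)cc1`, is an open-chain ylide attached to a benzene ring. That ring carries a methyl ester group para to C5, and C5 is joined by a triple bond to N6. N6 bears the formal positive charge and is joined by a single bond to C9. C9 bears the formal negative charge and one hydrogen, and it is bonded to C4. C4 is the carbon of another methyl ester group: it is double-bonded to O8 and single-bonded to the methoxy oxygen. The product, `COC(=O)c1ccc(-[c:5]2[n:6][cH:9][c:4](OC)[o:8]2)cc1`, carries no formal charges. It is an oxazole whose ring of five atoms runs O8, C5, N6, C9, C4 and back to O8. In that ring C5 bears the aryl group, C4 bears the methoxy group and C9 bears the hydrogen. The new bond is C5-O8, the one bond that forms, and it joins the carbon of the former triple bond to the former carbonyl oxygen. No bond is gone as drawn. In the Kekulé form of the oxazole, C5-N6 is a double bond where the reactant has a triple bond, C9-C4 rises to a double bond, and C4-O8 drops to a single bond. The two levels differ in how the energy is computed, not in the structures: the geometries are those of B3LYP-D3(BJ)/def2-SVP; electronic energies in the gas phase are used throughout; each reaction energy is taken between the reactant and the product, each at its lowest located minimum. For this step the calculation gives a reaction energy of -23.3 kcal/mol at B3LYP-D3(BJ)/def2-SVP and of -30.6 kcal/mol at ωB97M-V/def2-TZVP: the reaction energy shifts by -7.3 kcal/mol. Among the 54 steps counted for this class, the shift has its median at -7.9 kcal/mol; -8.7 kcal/mol to -6.6 kcal/mol holds eight of ten; this step, one of those counted, lies inside that span. On a further step of the class, its reaction energy at B3LYP-D3(BJ)/def2-SVP less 7.9 kcal/mol stands for the one at ωB97M-V/def2-TZVP, give or take 1.3 kcal/mol (how far that span reaches from its median); that margin is on the change of level alone. This step by the rule: -23.3 kcal/mol less 7.9 kcal/mol comes to -31.2 kcal/mol, against -30.6 kcal/mol at ωB97M-V/def2-TZVP; the two values lie 0.6 kcal/mol apart, inside the margin; the rule aside, 7.3 kcal/mol separates the value at B3LYP-D3(BJ)/def2-SVP from the value at ωB97M-V/def2-TZVP.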